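`C[C+]([CH:7]=[CH2:3])[C:1](F)=[CH2:4]`

Read from the drawing, the cation has its formal charge on a central carbon that carries three groups: a methyl group, an arm made of C7 and C3, and an arm made of C1 and C4. Both arms are vinyl units, and they differ in one substituent: C1 bears a fluorine atom where C7 bears a hydrogen. C1 and C7 are bonded directly to the charged carbon, while C3 and C4 are the outer atoms of the arms, methylene ends with hydrogens alone. The methyl group stands on the charged carbon itself, and the fluorine stands one bond away from it. Neither group stands on C3 or C4, the two atoms that must become bonded.

The reaction as drawn is `C[C+]([CH:7]=[CH2:3])[C:1](F)=[CH2:4]>>CC1=[C:1](F)[CH2:4][CH2:3][CH+:7]1`.

The structure on the right holds a five-membered ring. Its atoms are C1, C4, C3, C7 and the carbon with the methyl group. The fluorine and the methyl group now stand on the two ends of a ring double bond. C7 keeps its one hydrogen and carries the formal charge in that drawing, and C3 and C4 remain methylene groups. One new bond, C3-C4, closes the ring. C3-C7 drops to a single bond. C1-C4 drops to a single bond.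

The step drawn here, read from left to right, is a 4 pi electrocyclic ring closure of a pentadienyl cation.

The drawings leave open how these changes run along the path. Throughout, bond orders are Wiberg bond orders in the IAO basis and charges are IAO charges. Barriers are counted from the minimum at the reactant end of the path; unless something else is named they are given in electronic energy, in the gas phase, at B3LYP-D3(BJ)/def2-SVP. The path has a single stage.

Where does the transition state lie? The transition state comes at 37% of the stretch of the path in which the bonds change. How far has the bond change come there? Judged by how far the bond change has come at the transition state, 28% (under 40% early, over 60% late), the transition state is early; the per cent of the stretch says where it lies on the way, which is another measure. Turning to the methylene ends C3 and C4, 37% into the stretch of the path in which the bonds change, the electronic energy at B3LYP-D3(BJ)/def2-SVP in the gas phase stands at 6.9 kcal/mol above the minimum at the reactant end of the path; C3-C4 is 2.35 Å long (bond order 0.34).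

How high is the barrier? The calculation gives a barrier in electronic energy above the minimum at the reactant end of the path at B3LYP-D3(BJ)/def2-SVP in the gas phase that comes to 6.9 kcal/mol, alongside a barrier in electronic energy above the minimum at the reactant end of the path at ωB97M-V/def2-TZVP//B3LYP-D3(BJ)/def2-SVP in the gas phase that comes to 6.1 kcal/mol.

Where along the stretch has the new bond between C3 and C4 reached the middle of its change? C3-C4 is half changed at 55% of the stretch of the path in which the bonds change. Then, for C3-C4 once more, 96% into the stretch of the path in which the bonds change, the electronic energy at B3LYP-D3(BJ)/def2-SVP in the gas phase stands at 20.8 kcal/mol below the minimum at the reactant end of the path; C3-C4 is 1.61 Å long (bond order 0.93).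

At 96% of that stretch the path is not yet at its end: the energy there lies 8.5 kcal/mol above the minimum at the product end of the path. The step as a whole comes out with a reaction energy in electronic energy between the minima at the two ends of the path at B3LYP-D3(BJ)/def2-SVP in the gas phase that comes to -29.3 kcal/mol.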